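`C/[N:9]=[N+:3](\C)[N-:4]c1cccc(F)c1.Br[C:2]#[CH:5]>>C[N:9]1[N:3](C)[N:4](c2cccc(F)c2)[CH:5]=[C:2]1Br`

`C/[N:9]=[N+:3](\C)[N-:4]c1ccccc1.Br[C:2]#[CH:5]>>C[N:9]1[N:3](C)[N:4](c2ccccc2)[CH:5]=[C:2]1Br`

The pair shown is made of two reactions of a single class: each time, from left to right as drawn, a 1,3-dipolar cycloaddition of an azimine to an alkyne.

One atom separates the two drawings: where the 3-fluorophenyl member has a fluorine on the aryl ring, the phenyl member has a hydrogen. On the left-hand side of each reaction stand two molecules. One is the azimine, an open chain of three nitrogens, N9, N3 and N4. N9 carries a methyl group and is double-bonded to N3; N3 carries a second methyl group and the formal positive charge; N4 carries the formal negative charge and the aryl group. The other is bromoacetylene, whose C2 bears the bromine and whose C5 bears a hydrogen, the two joined by a triple bond. On the right-hand side stands one molecule, a neutral five-membered ring of N9, N3, N4, C5 and C2. Two bonds are new in it: N9-C2 forms at one end of the former chain, N4-C5 at the other. N9-N3 drops to a single bond, and C2-C5 drops to a double bond. The formal charges are gone. The changed group is the aryl group on N4, on both sides of each reaction: its ring carbon is bonded directly to N4, an atom of the new bond N4-C5. The fluorine lies further off, on the aryl ring, with one ring carbon between its own carbon and the carbon bonded to N4.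

The four numbers rest on the structures optimised at B3LYP-D3(BJ)/def2-SVP; reaction energies are ranked with their signs, the more negative being the lower, and not ranked at 1.0 kcal/mol or less apart; for both members the reaction energy is taken between the separate, relaxed molecules of the two sides, right-hand side less left-hand side; the reaction energies compared are electronic ones, for the gas phase. At M06-2X/def2-TZVP the 3-fluorophenyl member shows a reaction energy of -58.8 kcal/mol, the phenyl member one of -67.8 kcal/mol; the phenyl member's reaction energy is the lower of the two, by 9.0 kcal/mol. The 3-fluorophenyl member has a reaction energy of -62.3 kcal/mol at ωB97M-V/def2-TZVP, the phenyl member one of -71.1 kcal/mol: a difference of 8.8 kcal/mol, and the phenyl member lies lower. The difference, the phenyl member's reaction energy less the 3-fluorophenyl member's, is what a formal exchange would cost or give: the phenyl member's reaction forwards together with the 3-fluorophenyl member's backwards. From M06-2X/def2-TZVP to ωB97M-V/def2-TZVP, -3.5 kcal/mol is the shift of the 3-fluorophenyl member's reaction energy and -3.3 kcal/mol that of the phenyl member's; the difference reads -9.0 kcal/mol at M06-2X/def2-TZVP and -8.8 kcal/mol at ωB97M-V/def2-TZVP and so changes by 0.2 kcal/mol. From 390 reactions of this class 590 pairs were formed and counted: this change of level shifts a reaction energy by 2.8 kcal/mol and the difference within a pair by 0.3 kcal/mol, median sizes; in eight pairs out of ten the difference changes by at most 0.7 kcal/mol; a lower member is named at M06-2X/def2-TZVP in 488 pairs; at ωB97M-V/def2-TZVP that member stays lower in 459, gives way in none, and the call is too close in 29; this pair was itself counted for the class. On a further pair from this class, take the difference as it stands at M06-2X/def2-TZVP and use that value at ωB97M-V/def2-TZVP: eight pairs out of ten stay within 0.7 kcal/mol; in 459 of the 488 ranked pairs the lower member stays the same; a difference changes by 0.3 kcal/mol in the median, a reaction energy on its own shifts by 2.8 kcal/mol: at least twice as much; agreement between the two settings is counted; the accuracy of either level is a separate matter. For this pair the rule is off by 0.2 kcal/mol, a miss within the 0.7 kcal/mol that covers eight pairs in ten; and the phenyl member keeps the lower reaction energy from M06-2X/def2-TZVP to ωB97M-V/def2-TZVP.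

How often such an estimate holds was counted on some computed cases of the class; for further cases it may hold less often.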